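The bonds to be made, as read from the drawn step `C1CC1[C:4](C1CC1)=[O+:9][O-:2].N#CCC[NH2:7]>>N#CCC[NH:7][C:4](C1CC1)(C1CC1)[O:9][OH:2]`, are C4-N7 and O2-H7, and the bond to be broken is N7-H7. As drawn, from left to right, this step is an addition of an N-H bond across a carbonyl oxide. The left side holds two separate molecules. In the carbonyl oxide, C4 bears two cyclopropyl groups and is doubly bonded to O9. O9 carries a formal positive charge and is singly bonded to the terminal oxygen O2, which carries a formal negative charge. The second molecule is a primary amine: N7 bears two hydrogens, one of them H7, and a chain of two methylene groups that ends in a cyano group. The right side holds one neutral molecule, in which the new bond C4-N7 joins the amine nitrogen to the former carbonyl oxide carbon. C4-O9 drops to a single bond, and C4 becomes a saturated carbon with four substituents, with nitrogen and oxygen both attached to it. The former H7 is bonded to O2 on this side, and N7-H7 is gone. O2 and O9 now form a hydroperoxy group on C4, and neither oxygen carries a formal charge. N7 is the nitrogen of a secondary amine. The class is one in which two molecules become one; energies, geometries and harmonic frequencies alike come from B3LYP-D3(BJ)/def2-SVP, gas phase; the two reaction energies told here are taken between the separate, relaxed molecules of the two sides, as the product side's energy less the reactant side's; 298.15 K, every species an ideal gas at 1 atm; the entropy term means minus the temperature times the entropy of the product side less that of the reactant side, so lost entropy shows as a plus. In electronic energy the reaction energy is -41.6 kcal/mol, in free energy -24.7 kcal/mol: this step's correction comes to +16.9 kcal/mol. The entropy term, taken alone, is +14.6 kcal/mol: joining two molecules into one turns translation and rotation into vibration; beside the entropy term stands +2.3 kcal/mol of zero-point energy and thermal enthalpy. Across all classes, over 30,148 computed steps in which two molecules become one (none larger than 28 non-hydrogen atoms), the corrections have their median at +18.1 kcal/mol; +16.0 kcal/mol to +19.8 kcal/mol holds four in five; for a step whose class is not counted, that gives the rule by the count of molecules: electronic reaction energy plus 18.1 kcal/mol, margin 2.1 kcal/mol. That margin comes from the classes counted, most of them cycloadditions, and does not hold for every class: many steps that join two molecules add only about 15 kcal/mol. For the 41 steps counted in this class alone the correction has a median of +15.8 kcal/mol and spans +13.9 kcal/mol to +17.2 kcal/mol in four cases of five; this step's own correction lies inside that range. The reaction energy in free energy of a further step of this class is estimated as its electronic reaction energy plus 15.8 kcal/mol, the margin being 1.9 kcal/mol, which is that range's greatest distance from the median and holds at least four in five of the counted corrections; such a margin covers the correction alone and says nothing of how accurate either reaction energy is. For this step the estimate by the count of molecules is -23.5 kcal/mol, the computed value -24.7 kcal/mol: 1.2 kcal/mol away, inside the count's margin of 2.1 kcal/mol. Worked with the class's median, -41.6 kcal/mol plus 15.8 kcal/mol comes to -25.8 kcal/mol, which lies 1.1 kcal/mol from the computed -24.7 kcal/mol, inside the class's margin of 1.9 kcal/mol; on this step the class's rule is the closer of the two.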